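Rings first, then your question of how these two turn. In `c1(cc[c:6]([c:9]([cH:10]1)-[c:7]1[c:1](ccc(F)[cH:2]1)[F:4])[O:3]c1c(cc(S(=O)(Nc2ncns2)=O)cc1)C#N)F`, case A, two benzene rings are joined directly by the single bond C9-C7, and a third benzene ring hangs from C6 through the ether oxygen O3. In `S(=O)(Nc1sccn1)(c1cc(C#N)c(cc1)[O:17][c:16]1cc([n:12][n:18]1-[c:15]1[cH:13]c(cc[c:11]1F)F)C1CC1)=O`, case B, a pyrazole ring is joined through its nitrogen N18 to the benzene ring at C15, and the same kind of third ring hangs from C16 through the ether oxygen O17.

Each shows a turn around the bond between two aromatic rings, by way of the flat form.

Look at what the two share at the moving part: in both, the turning ring is a benzene with two fluorines in the same places, and its partner carries the aryl ether group. Look too at what separates them: the axis in case A joins carbon to carbon, while the axis in case B joins nitrogen to carbon, with a pyrazole as the partner.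

The origin of both energies and geometries is OrbMol v2, a neural network potential.

Take case A first and walk round its axis. Of the four atoms beside the axis of case A, C6 bears an ether oxygen, C10 bears a hydrogen, C1 bears a fluorine and C2 bears a hydrogen. Now let the rings swing through the plane. At the transition state C6 of case A faces C2 and C10 faces C1. Before the turn the twist of one ring against the other of case A is about 60°, at the transition state 7°, after the turn about 60°. The dihedral angle C6-C9-C7-C1 of case A measures 174° at the transition state. The bond and its angle are the next things to read. Before the turn C9-C7 of case A is 1.49 Å, at the transition state 1.50 Å, after the turn 1.48 Å. The angle C10-C9-C7 of case A stays at 121° throughout. Then watch the two edges as they go by each other. On the edge where C6 of case A faces C2, the closest contact at the saddle point is O3···H2 at 2.11 Å. Where C10 of case A passes C1, H10···F4 closes to 1.97 Å in the transition structure.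

Barriers start from the starting form, as gas-phase electronic energy. On that scale the calculation gives a 12.2 kcal/mol barrier for case A. A single starting conformer stands behind each barrier. The step of case A ends 2.0 kcal/mol above its start. That step leaves a return barrier of case A of 10.2 kcal/mol.

The potential was fitted to ωB97M-V/def2-TZVPD.

Read case B the same way. Around N18-C15 of case B, C11 bears a fluorine, C13 bears a hydrogen, C16 bears an ether oxygen and N12 is bare. Going through the plane brings C16 of case B past C13 and N12 past C11. The twist about N18-C15 of case B goes from about 70° before the turn to 2° at the saddle and to about 50° after the turn. Where C16 of case B passes C13, O17···H13 closes to 2.12 Å at the saddle. Here the path requires a climb of 5.6 kcal/mol to the saddle point for case B. End minus start of case B is 0.9 kcal/mol, too little to call one the lower.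

One way over the top was computed per molecule, and more may exist.

Which of the two asks for the greater climb? Case A has the higher barrier, 6.6 kcal/mol above that of case B. Read the drawings side by side once again: the sulfonamide arm ends in a thiadiazole in case A and a thiazole in case B, and the pyrazole carries a cyclopropyl group. These molecules differ in more than the groups next to the axis.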